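Two molecules, two ways to join them. The starting structures are the azide `N#Cc1cccc([N:7]=[N+:3]=[N-:9])c1` and the alkene `[CH2:1]=[C:6](C#N)C#N`. The azide has two ends: N7, which carries the ring with its cyano group, and the terminal N9, with N3 between them. The alkene also has two ends: C6, which carries both cyano groups, and the methylene end C1. Both ends of the azide bond to the alkene, and the only open matter is which end goes to which.

Pairing one, the substituted carbon at terminal nitrogen path, as drawn: `N#Cc1cccc([N:7]=[N+:3]=[N-:9])c1.N#C[C:6](C#N)=[CH2:1]>>N#Cc1cccc([N:7]2[N:3]=[N:9][C:6](C#N)(C#N)[CH2:1]2)c1`. The new bonds are N7-C1 and N9-C6, and the product is `N#Cc1cccc(N2CC(C#N)(C#N)N=N2)c1`. Pairing two, the substituted carbon at substituted nitrogen path, as drawn: `N#Cc1cccc([N:7]=[N+:3]=[N-:9])c1.N#C[C:6](C#N)=[CH2:1]>>N#Cc1cccc([N:7]2[N:3]=[N:9][CH2:1][C:6]2(C#N)C#N)c1`. Here the new bonds are N7-C6 and N9-C1, and the product is `N#Cc1cccc(N2N=NCC2(C#N)C#N)c1`.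

What the two have in common: each product is a ring of five atoms, N7, N3, N9, C1 and C6. On both paths C1-C6 and N3-N7 each drop to a single bond. C6 keeps its two cyano groups and N7 keeps its ring in both products. What differs is only the pairing of the ends.

Open questions for these notes. How far has each new bond come at each transition state? How high is each barrier? Which charges differ between the two transition states?

Bond progress needs a definition: by bond order is meant the Wiberg bond order in the IAO basis, by charge the IAO charge, at B3LYP-D3(BJ)/def2-SVP. Take N7-C1 and N9-C6: N7-C1 stands at 47% of its change in bond order at the transition state of the substituted carbon at terminal nitrogen path, and N9-C6 stands at 27% of its change in bond order. Then N9-C1 and N7-C6: N9-C1 stands at 51% of its change in bond order at the transition state of the substituted carbon at substituted nitrogen path, and N7-C6 stands at 24% of its change in bond order. Which of these two has come further? N9-C1 is further along than N7-C6 at the transition state of the substituted carbon at substituted nitrogen path. For the place of the saddle points, the transition state is early in both paths.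

Now the energies: unless the sentence names something else, read every energy as electronic energy at ωB97M-V/def2-TZVP on geometries from B3LYP-D3(BJ)/def2-SVP in the gas phase and every barrier as measured from the separated molecules. At the product end of the two paths, the reaction energy in electronic energy between the separate, relaxed molecules of the two sides at ωB97M-V/def2-TZVP//B3LYP-D3(BJ)/def2-SVP in the gas phase on the substituted carbon at substituted nitrogen path, -19.6 kcal/mol, and that on the substituted carbon at terminal nitrogen path, -19.7 kcal/mol, are about the same. And the barriers? In the calculation, going from the substituted carbon at substituted nitrogen path to the substituted carbon at terminal nitrogen path lowers the barrier in electronic energy above the separated molecules at ωB97M-V/def2-TZVP//B3LYP-D3(BJ)/def2-SVP in the gas phase by 1.4 kcal/mol, from 18.7 kcal/mol to 17.3 kcal/mol. The verdict at ωB97M-V/def2-TZVP: the substituted carbon at terminal nitrogen path is favoured over the substituted carbon at substituted nitrogen path, of the paths computed. The levels tried split over this verdict, with only part of them naming that same path. For comparison, the barrier in electronic energy above the separated molecules at B3LYP-D3(BJ)/def2-SVP in the gas phase on the substituted carbon at substituted nitrogen path, 11.7 kcal/mol, and that on the substituted carbon at terminal nitrogen path, 12.3 kcal/mol, are about the same.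

Back to the transition states and their charges. On the alkene carbons, the calculation has -0.18 e on C1 at the transition state of the substituted carbon at terminal nitrogen path beside -0.12 e on C6. The other pairing has -0.21 e on C1 at the transition state of the substituted carbon at substituted nitrogen path beside -0.08 e on C6. On the terminal nitrogen, the charge on N9 at the transition state of the substituted carbon at substituted nitrogen path, -0.12 e, is more negative than that at the transition state of the substituted carbon at terminal nitrogen path, -0.07 e.

Does the charge on N9 at the transition state go along with the barrier here?

In this pair the lower barrier in electronic energy above the separated molecules at ωB97M-V/def2-TZVP//B3LYP-D3(BJ)/def2-SVP in the gas phase goes with the less negative charge on N9 at the transition state.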